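`C1CC1[N+:7](=[CH2:2])[O-:8].FC(F)(F)[C:4]#[CH:3]`

Two bonds have to be made in this cycloaddition, C2-C4 and O8-C3, and no bond is broken outright. The partners are `C1CC1[N+:7](=[CH2:2])[O-:8]`, in which the methylene carbon C2 is doubly bonded to a positively charged N7 that also carries the negatively charged O8 and a cyclopropyl group, and `FC(F)(F)[C:4]#[CH:3]`, in which the triple bond joins the terminal carbon C3 to C4, the carbon that bears the trifluoromethyl group. The product is `FC(F)(F)[C:4]1=[CH:3][O:8][N:7](C2CC2)[CH2:2]1`. As drawn, C2-N7 drops to a single bond, and C4-C3 goes from triple to double. N7-O8 is drawn single on both sides of the equation. The formal charges on N7 and O8 are gone in the product. The reacting atoms C2, N7, O8, C3 and C4 make up a ring of five at the transition state, and the same five atoms are the heterocycle of the product. The connectivity also fixes the orientation treated in this case: the methylene carbon is joined to the substituted alkyne carbon, and the oxygen to the unsubstituted one.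

The structures leave several matters open. Where on the path does the transition state lie? How far along are the two new bonds there, each set against the other? Do the bond changes come in one stage or in several? And how high is the barrier?

Two conventions are needed for what comes next. On the bonding side, the bond orders are of Wiberg's kind, in the IAO basis. On the energy side, unless something else is named, an energy here is an electronic energy at B3LYP-D3(BJ)/def2-SVP in the gas phase, and a barrier is counted from the complex of the two partners.

The path is followed from the reactant end, and the quantities to watch are the two separations across the gap between the partners, from C2 to C4 and from O8 to C3. In the calculation, 26% into the stretch of the path in which the bonds change, the electronic energy at B3LYP-D3(BJ)/def2-SVP in the gas phase stands at 8.7 kcal/mol above the complex of the two partners; C2-C4 is 2.40 Å long (bond order 0.16), O8-C3 is 2.25 Å long (0.18).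

Beyond this point stands the saddle point itself. According to the computed path, the transition state lies at 42% of the stretch of the path in which the bonds change. By the measure of bond change, judged by how far the bond changes have come, the transition state is early. On the relation of the two new bonds, at the transition state, C2-C4 and O8-C3 are about equally far along.

The next thing to look at is where each new bond reaches its midpoint. For the carbon-carbon bond, C2-C4 is half changed at 53% of the stretch of the path in which the bonds change; for the oxygen-carbon bond, O8-C3 is half changed at 59% of that stretch. As for the overall course, along the path the bonds change in one stage.

On the product side of these midpoints, the same two distances and the energy are again the things to inspect. There, 75% into the stretch of the path in which the bonds change, the electronic energy at B3LYP-D3(BJ)/def2-SVP in the gas phase stands at 8.8 kcal/mol below the complex of the two partners; C2-C4 is 1.74 Å long (bond order 0.81), O8-C3 is 1.74 Å long (0.77).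

What remains is the height of the saddle point. The optimised structures yield a barrier in electronic energy above the complex of the two partners at B3LYP-D3(BJ)/def2-SVP in the gas phase that comes to 10.8 kcal/mol. A single-point evaluation on the same geometries returns a barrier in electronic energy above the complex of the two partners at ωB97M-V/def2-TZVP//B3LYP-D3(BJ)/def2-SVP in the gas phase that comes to 13.4 kcal/mol.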